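Student: What happens when `C/N=[CH:6]\[C:4](=[O:8])[NH:9]O` loses carbon monoxide, and how high is the hill?

Tutor: Let me begin with what a forecaster thought on seeing only the drawings. The forecaster pictured one motion in which N9 swings across the departing carbon onto C6 while C4 leaves with O8. It reasoned that C4, C6 and N9 would make up a three-centre arrangement at the saddle point.

Here is the labelled reaction, so that you can follow the atoms: `C/N=[CH:6]\[C:4](=[O:8])[NH:9]O>>[O+:8]#[C-:4].C/N=[CH:6]\[NH:9]O`. In the reactant C4 is the carbonyl carbon. It is bonded to the imine carbon C6, to the oxygen O8 and to the nitrogen N9, which carries the hydroxyl group. In the products C4 and O8 are carbon monoxide, and N9 is attached to C6. Reading the drawings, C4-C6 breaks, N9-C4 breaks, and N9-C6 forms.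

On the cost, the forecaster reasoned that cutting the two bonds to the carbonyl carbon would be paid back by only one new bond. It expected the imine nitrogen next to C6 and the lone pair on N9 to give some help. Even so, the forecaster concluded that the barrier should lie above those of ordinary pericyclic reactions.

On the geometry, the forecaster thought that the nitrogen would bridge. It judged the carbon-carbon bond to be the weaker of the two breaking bonds, so it expected that bond to be stretched further. It reasoned that the migrating nitrogen would keep contact with C4 until it had engaged C6, so the N9-C4 stretch was expected to be the smaller one. With the leaving fragment only partly separated and the new bond only partly made, the forecaster expected a saddle point about midway along the path.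

Now to the calculation, starting with geometry. The path has a single stage. The saddle point is identified by a single imaginary frequency of 580i cm-1. Three of the labelled atoms, C4, C6 and N9, form a ring there, and O8 stands outside it.

Take the carbon-carbon bond. The optimised reactant has a C4-C6 distance of 1.50 Å at the reactant end of the path, and the saddle point has a C4-C6 distance of 1.90 Å at the transition state. On this length, the forecast of 2.05 Å for C4-C6 is 0.15 Å longer than the calculated value and counts as a hit.

Next the bond from the nitrogen to the carbonyl carbon. It starts from an N9-C4 distance of 1.36 Å at the reactant end of the path and is found with an N9-C4 distance of 1.54 Å at the transition state. The forecast of 1.75 Å for N9-C4 is 0.21 Å longer than the calculated value.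

The new bond completes the triangle. Its atoms show an N9-C6 distance of 1.78 Å, against an N9-C6 distance of 1.40 Å at the product end of the path.

Student: Lengths are one measure. How far have the bonds themselves changed?

Tutor: For that we need a definition: by bond order is meant the Wiberg bond order in the IAO basis, by charge the IAO charge, at B3LYP-D3(BJ)/def2-SVP. At the saddle point, the bond order of N9-C4 at the transition state, 0.86, is larger than that of C4-C6, 0.44. The new contact carries a bond order of 0.52 for N9-C6 at the transition state, and the carbonyl shows a bond order of 1.82 for C4-O8. Counted as progress, C4-C6 has made 55% of its change in bond order, N9-C6 has made 47% of its change in bond order, and N9-C4 has made 31% of its change in bond order. In the same measure, on average the three forming and breaking bonds stand at 45% of their change in bond order. As to where the saddle point stands on the path, the blind forecast that the transition state would be central holds: this is a central transition state.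

The motion over the top can be divided among the same bonds. C4-C6 makes up 48% of the stretching of the three forming and breaking bonds in the imaginary mode, N9-C6 makes up 28% of the stretching of the three forming and breaking bonds in the imaginary mode, and N9-C4 makes up 24% of the stretching of the three forming and breaking bonds in the imaginary mode.

The charges tell how the carbonyl carbon fares. The computed structures have C4 with a charge of 0.35 e at the reactant end of the path and C4 with a charge of 0.10 e at the transition state.

Student: And the energies?

Tutor: A convention comes before them: unless something else is named, an energy here is an electronic energy at ωB97M-V/def2-TZVP on geometries from B3LYP-D3(BJ)/def2-SVP in the gas phase, and a barrier is counted from the minimum at the reactant end of the path. From one end of the path to the other there is a 9.9 kcal/mol reaction energy in electronic energy between the minima at the two ends of the path at ωB97M-V/def2-TZVP//B3LYP-D3(BJ)/def2-SVP in the gas phase. The climb to the three-membered arrangement comes out as a 75.1 kcal/mol barrier in electronic energy above the minimum at the reactant end of the path at ωB97M-V/def2-TZVP//B3LYP-D3(BJ)/def2-SVP in the gas phase. Regarding that height, the blind forecast of 58.0 kcal/mol for the barrier in electronic energy above the minimum at the reactant end of the path at ωB97M-V/def2-TZVP//B3LYP-D3(BJ)/def2-SVP in the gas phase lies 17.1 kcal/mol under the calculated value.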